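The left side of `CC(C)C[C:2]1=[CH:4][C:1](=O)[CH2:7]1>>CC(C)C[C:2]([CH:4]=[C:1]=O)=[CH2:7]` is a four-membered carbon ring that bears a ketone and an isobutyl chain. C1 is the carbonyl carbon, and its neighbours in the ring are C4 and C7. C2 carries the isobutyl chain; it is bonded to C7 and, by a double bond, to C4. C4 holds one hydrogen, and C7 is a methylene group.

What changes across the arrow? C1-C7 breaks, and the ring is gone. C1-C4 rises to a double bond, C2-C7 rises to a double bond, and C4-C2 drops to a single bond. On the right, C1 has two double bonds, one to oxygen and one to C4, and the isobutyl chain stays on C2, now beside a methylene end.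

The step drawn here, read from left to right, is an electrocyclic ring opening of a cyclobutenone to a vinylketene.

How high is the barrier to breaking C1-C7, and is that height one number or several? The level is ωB97M-V/def2-TZVP//B3LYP-D3(BJ)/def2-SVP in the gas phase and the energies are given in electronic energy, unless something else is named; a barrier is counted from the reactant at its lowest located minimum. The ring opening has to pass a barrier in electronic energy above the reactant at its lowest located minimum at ωB97M-V/def2-TZVP//B3LYP-D3(BJ)/def2-SVP in the gas phase that comes to 28.2 kcal/mol.

Does this figure stay put when the energy comes from another method? Keeping the structures of the saddle point and of the minima on both sides as B3LYP-D3(BJ)/def2-SVP gave them, the barrier in electronic energy above the reactant at its lowest located minimum in the gas phase is 25.7 kcal/mol at B3LYP-D3(BJ)/def2-SVP, 24.4 kcal/mol at B3LYP-D3(BJ)/def2-TZVP, 28.0 kcal/mol at M06-2X/6-311+G(d,p) and 28.2 kcal/mol at ωB97M-V/def2-TZVP.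

How far does each figure move from the one belonging to the method of the geometries? Taking the triple-zeta figure of the same functional, from B3LYP-D3(BJ)/def2-SVP to B3LYP-D3(BJ)/def2-TZVP//B3LYP-D3(BJ)/def2-SVP the barrier, counted from the reactant at its lowest located minimum, falls by 1.3 kcal/mol; both barriers are in electronic energy in the gas phase. Next, from B3LYP-D3(BJ)/def2-SVP to M06-2X/6-311+G(d,p)//B3LYP-D3(BJ)/def2-SVP the barrier, counted from the reactant at its lowest located minimum, rises by 2.3 kcal/mol; both barriers are in electronic energy in the gas phase.

Where does the step lead? The ring opening ends at the open chain `[CH2:7]=[C:2]([CH:4]=[C:1]=O)CC(C)C`, with its ketene end at C1 and its methylene end at C7.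

The step has a reaction energy of -0.5 kcal/mol in electronic energy between the minima at the two ends of the path at ωB97M-V/def2-TZVP//B3LYP-D3(BJ)/def2-SVP in the gas phase.

The path shows a reaction energy of -2.1 kcal/mol in electronic energy between the minima at the two ends of the path at B3LYP-D3(BJ)/def2-SVP in the gas phase.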